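`C[C@@H:6]1[O:5][O:3][O:1][C@@H:4]1C`

C4-C6 and O3-O5 are the two bonds that have to break in `C[C@@H:6]1[O:5][O:3][O:1][C@@H:4]1C>>C[CH:6]=[O:5].C/[CH:4]=[O+:1]/[O-:3]`. No new pair of atoms has to join: every pair bonded in the products is already bonded in the reactant. C4-O1 rises to a double bond. O5-C6 rises to a double bond.

As drawn, from left to right, this step is a cycloreversion of a primary ozonide to a carbonyl oxide and a carbonyl compound.

What does the ring of the reactant look like? It has five atoms: two neighbouring carbons, C4 and C6, and three oxygens in a row, O1, O3 and O5. Going round, C4 is joined to O1, O1 to O3, O3 to O5, O5 to C6, and C6 back to C4. The ring therefore holds one carbon-carbon bond, two carbon-oxygen bonds and two oxygen-oxygen bonds. O3 is the middle oxygen, and both of its neighbours are oxygens.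

What do the carbons bear? C4 carries one methyl group and one hydrogen. C6 carries one methyl group and one hydrogen as well. Beyond these and the ring atoms, nothing stands on C4 or C6, and the three oxygens carry no groups at all. As drawn, the two ring carbons bear the same substituents.

Where does each atom end up? Cutting C4-C6 and O3-O5 divides the ring into two fragments. One fragment holds C6 and O5, and it is the carbonyl compound, with O5 as its carbonyl oxygen. The other holds C4, O1 and O3, and it is the carbonyl oxide. In that fragment O1 stands in the middle, double-bonded to C4 and still joined to O3 by a single bond. Each methyl group stays on its own carbon, and each of these carbons keeps its hydrogen.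

Where do formal charges appear? The reactant has none, and neither does the carbonyl compound. The carbonyl oxide is drawn with a formal plus charge on O1 and a formal minus charge on O3, and it is neutral overall. The two products therefore share the same carbon end, a carbon with a methyl group and a hydrogen. They differ at the oxygen end: C6 ends with one oxygen, C4 with a chain of two.

A bond's progress is the share made of its change in Wiberg bond order from end to end of the path; the energies, electronic, in the gas phase, at B3LYP-D3(BJ)/def2-SVP, count from the minimum at the reactant end of the path.

15.4 kcal/mol is the barrier, -11.5 kcal/mol the reaction energy.

The saddle point in numbers: C4-C6 1.90 Å (bond order 0.52) and O3-O5 2.06 Å (bond order 0.36).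

At the saddle point the two breaking bonds have come 54% of their way on the mean; its class, 32 steps computed alike, has a median of 54%, with eight of ten from 53% to 58%: this step lies at that median.

Up to a reaction energy of -10.1 kcal/mol, their median, these steps make up the more downhill half, with saddle points at a median of 54%; the other half at 56%: in this class the bonds have come less far at the saddle points of the more downhill steps; this step is of the more downhill half.

Beside two other classes computed alike, from the most downhill on, each with its median reaction energy and the median of how far the bonds have come at its saddle points: a 1,3-dipolar cycloaddition of a nitrile sulfide to an alkene, 410 steps: -33.6 kcal/mol, 27%; this step's class, 32 steps: -10.1 kcal/mol, 54%; a loss of carbon dioxide from a 1,3,4-oxathiazol-2-one to a nitrile sulfide, 44 steps: +8.6 kcal/mol, 62%.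

In 0 of every 100 steps of this step's class the bond that stands in C4-C6's place is further along at the saddle point than the one in O3-O5's, in 91 the other way round; in 9 the two are level or no call can be made; in this step O3-O5 is the further along. At the more reliable ωB97M-V/def2-TZVP the median reaction energy for the 1,3-dipolar cycloaddition of a nitrile sulfide to an alkene would be about -44 kcal/mol in place of -33.6 kcal/mol. At ωB97M-V/def2-TZVP the median reaction energy for the loss of carbon dioxide from a 1,3,4-oxathiazol-2-one to a nitrile sulfide would be about +18 kcal/mol in place of +8.6 kcal/mol.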